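`C[C:9]([CH:7]=[CH2:5])=[CH2:6].CC(=O)OC[CH:8]=[O:3]>>CC(=O)OC[C@H:8]1[CH2:6][C:9](C)=[CH:7][CH2:5][O:3]1`

`C[C:9]([CH:7]=[CH2:5])=[CH2:6].FC(F)[CH:8]=[O:3]>>C[C:9]1=[CH:7][CH2:5][O:3][C@H:8](C(F)F)[CH2:6]1`

The two reactions shown share their class: either one, taken from left to right as drawn, is a hetero-Diels-Alder reaction of a diene with a heterodienophile.

The single change between the two structures is the group on C8: an acetoxymethyl group in the acetoxymethyl member, a difluoromethyl group in the difluoromethyl member. The left-hand side of each reaction holds two separate molecules: a diene, the same in both members, with the double bonds C7-C5 and C6-C9 joined through the single bond C9-C7, and an aldehyde, whose carbonyl carbon C8 carries the double bond C8-O3. The right-hand side holds one molecule, a six-membered ring of O3, C5, C7, C9, C6 and C8. That ring has two bonds absent from the left-hand side: C6-C8 and C5-O3. C7-C5, C6-C9 and C8-O3 each drop to a single bond, and C9-C7 rises to a double bond. No link between two atoms is gone. The changed group is bonded directly to C8 on both sides: it sits on an atom whose bonds change. On the left-hand side C8 is the aldehyde carbon; on the right-hand side C8 is the ring carbon between O3 and C6, and the group stands outside the ring as a substituent.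

Both reaction energies are defined alike: the difference between the separate, relaxed molecules of the two sides, with the left-hand side subtracted; what is compared throughout is the electronic reaction energy in the gas phase; which member has the lower, that is the more negative, reaction energy is said only for differences above 1.0 kcal/mol; reactants and products keep the structures optimised at B3LYP-D3(BJ)/def2-SVP, at whichever level their energy is computed. At B3LYP/def2-SVP, -23.1 kcal/mol is computed as the reaction energy of the acetoxymethyl member, -30.1 kcal/mol as that of the difluoromethyl member, so that the difluoromethyl member lies 7.0 kcal/mol lower. The reaction energies at B3LYP-D3(BJ)/def2-SVP are -29.9 kcal/mol (the acetoxymethyl member) and -35.3 kcal/mol (the difluoromethyl member); the difference comes to 5.4 kcal/mol, and the lower value belongs to the difluoromethyl member. On paper, the difluoromethyl member's reaction forwards and the acetoxymethyl member's backwards add up to an exchange, whose energy is the difluoromethyl member's reaction energy less the acetoxymethyl member's. Between B3LYP/def2-SVP and B3LYP-D3(BJ)/def2-SVP the shifts in reaction energy are -6.8 kcal/mol for the acetoxymethyl member, -5.2 kcal/mol for the difluoromethyl member; the difference between the two changes by 1.6 kcal/mol, from -7.0 kcal/mol to -5.4 kcal/mol. Within the class (1,499 counted pairs from 1,358 reactions), the median sizes are 6.8 kcal/mol for the shift of a reaction energy and 0.4 kcal/mol for the change of a difference; in eight pairs out of ten the change stays at 1.3 kcal/mol or less; a lower member is named at B3LYP/def2-SVP in 1,148 pairs; at B3LYP-D3(BJ)/def2-SVP that member stays lower in 1,013, gives way in 6, and the call is too close in 129; the pairs counted for the class include this pair. For one more pair from the class, no correction is applied: the difference at B3LYP/def2-SVP is taken over at B3LYP-D3(BJ)/def2-SVP, and eight times out of ten that misses by 1.3 kcal/mol or less; the lower member stays the lower in 1,013 of 1,148 pairs that can be ranked; one reaction energy alone shifts by 6.8 kcal/mol in the median, at least double the 0.4 kcal/mol of a difference; whether either level is right in itself, these counts do not say. For this pair the rule is off by 1.6 kcal/mol, a miss outside the 1.3 kcal/mol that covers eight pairs in ten; the ranking is the same both times: the difluoromethyl member lies lower at B3LYP/def2-SVP and at B3LYP-D3(BJ)/def2-SVP.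

How often such an estimate holds was counted on some computed cases of the class; for further cases it may hold less often.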